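Student: Several numbers get quoted as the barrier of this step, all for a single saddle point, so which one is the barrier?

Tutor: Start from the drawing, `N#CCC1CC[C:6](=[O+:5][O-:3])[CH2:2]C1>>N#CC[C@H]1CC[C:6]([O:5][OH:3])=[CH:2]C1`, where H2-O3 has to form and H2-C2 has to break. H2 starts on C2, a ring carbon, and ends on O3. That oxygen is the end of a short chain C6, O5, O3, with a positive charge drawn on O5 and a negative charge drawn on O3. On the right-hand side both charges are gone. C2-C6 rises to a double bond, and C6-O5 drops to a single bond. The six-membered ring also carries a side chain ending in a cyano group.

As drawn, from left to right, this step is a 1,4-shift of a hydrogen from the syn alkyl group of a carbonyl oxide to its end oxygen.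

Three things are open, then. How high does the saddle point stand above the reactant? Does that height stay put when the energy is taken by another method on the same geometries? And where does the step end up?

We settle the convention before any number: here the level is ωB97M-V/def2-TZVP//B3LYP-D3(BJ)/def2-SVP in the gas phase, energies are told in electronic energy and a barrier is measured from the reactant at its lowest located minimum, save where something else is named. On that footing the saddle point gives a barrier of 14.5 kcal/mol at ωB97M-V/def2-TZVP//B3LYP-D3(BJ)/def2-SVP in the gas phase, in electronic energy, above the reactant at its lowest located minimum. That is one correct answer to your question.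

Now keep the structures as they are and change only the method that takes their energies. On the geometries optimised at B3LYP-D3(BJ)/def2-SVP, the saddle point's and those of the minima on both sides, the barrier in electronic energy above the reactant at its lowest located minimum in the gas phase comes to 14.9 kcal/mol at B3LYP-D3(BJ)/def2-SVP, 17.4 kcal/mol at B3LYP/6-31G(d), 13.0 kcal/mol at PBE0-D3(BJ)/def2-SVP, 14.7 kcal/mol at ωB97X-D/def2-SVP and 14.5 kcal/mol at ωB97M-V/def2-TZVP. All five numbers belong to one saddle point.

Each can also be read against the level that supplied the structures, so take the comparisons one at a time. Going from B3LYP-D3(BJ)/def2-SVP to B3LYP/6-31G(d)//B3LYP-D3(BJ)/def2-SVP, in electronic energy in the gas phase, raises the barrier, counted from the reactant at its lowest located minimum, by 2.5 kcal/mol. Next, going from B3LYP-D3(BJ)/def2-SVP to PBE0-D3(BJ)/def2-SVP//B3LYP-D3(BJ)/def2-SVP, in electronic energy in the gas phase, lowers the barrier, counted from the reactant at its lowest located minimum, by 1.9 kcal/mol. Then, going from B3LYP-D3(BJ)/def2-SVP to ωB97X-D/def2-SVP//B3LYP-D3(BJ)/def2-SVP, in electronic energy in the gas phase, moves the barrier, counted from the reactant at its lowest located minimum, by 0.2 kcal/mol: the two values count as about the same.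

The last question is where the step leads. On the right of the drawing stands `N#CC[C@@H]1C[CH:2]=[C:6]([O:5][OH:3])CC1`, with the former H2 now on O3. The step has a reaction energy of -19.3 kcal/mol at B3LYP-D3(BJ)/def2-SVP in the gas phase, in electronic energy, between the minima at the two ends of the path. The path shows a reaction energy of -21.9 kcal/mol at ωB97M-V/def2-TZVP//B3LYP-D3(BJ)/def2-SVP in the gas phase, in electronic energy, between the minima at the two ends of the path.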